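Read the drawings first. In `Fc1ccc([C:6]#[N+:5][CH2-:2])cc1` the terminal carbon C2 is a bare methylene end with a formal negative charge. It is bonded to N5, which carries the formal positive charge. N5 is triply bonded to C6, and C6 carries the fluorophenyl ring. The second molecule is `C/[CH:3]=[CH:8]\C=O`: a double bond C3-C8, with the methyl group on C3 and the formyl group on C8. So the two ends of the first molecule differ, and the two ends of the double bond differ as well. That leaves two orientations open from the same pair of molecules.

Orientation one: `Fc1ccc([C:6]#[N+:5][CH2-:2])cc1.C/[CH:3]=[CH:8]\C=O>>C[C@H:3]1[C:6](c2ccc(F)cc2)=[N:5][CH2:2][C@H:8]1C=O`. Here C6-C3 forms and C2-C8 forms, so the formyl-bearing carbon C8 ends up bonded to the unsubstituted carbon C2. Orientation two: `Fc1ccc([C:6]#[N+:5][CH2-:2])cc1.C/[CH:3]=[CH:8]\C=O>>C[C@@H:3]1[CH2:2][N:5]=[C:6](c2ccc(F)cc2)[C@@H:8]1C=O`. Here C6-C8 forms and C2-C3 forms, so C8 ends up bonded to C6, the substituted carbon that carries the aryl ring. Each drawn product holds a five-membered ring with one nitrogen in it. In both orientations the double bond C3-C8 drops to a single bond, and the triple bond N5-C6 drops to a double bond. In both products the methyl group and the formyl group end on neighbouring ring carbons.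

What would one expect from these structures alone? The forecaster reasoned that C2 would be the nucleophilic end and C6 the electrophilic end, which is probably mistaken: in a nitrile ylide like this one, the nucleophilic end is usually the aryl-bearing carbon, C6. It reasoned that the formyl group would draw electron density out of the double bond and leave the largest orbital coefficient on C3. Taking C2 as the nucleophilic end, the forecaster judged that C2 going to C3 would be the natural pairing, with C6 going to C8. It thought that C2 going to C8 would be electronically ill-suited, and that forcing the aryl-bearing C6 against the methyl-bearing C3 would add to the trouble. The forecaster expected that the path with the formyl-bearing carbon at substituted carbon would have the lower barrier.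

For the energies, unless something else is named, an energy here is an electronic energy at ωB97M-V/def2-TZVP on geometries from B3LYP-D3(BJ)/def2-SVP in the gas phase and a barrier is counted from the separated molecules. On the two barriers, the blind forecast that the formyl-bearing carbon at substituted carbon path would have the lower barrier does not hold: the barrier in electronic energy above the separated molecules at ωB97M-V/def2-TZVP//B3LYP-D3(BJ)/def2-SVP in the gas phase on the formyl-bearing carbon at substituted carbon path, 0.2 kcal/mol, and that on the formyl-bearing carbon at unsubstituted carbon path, 0.8 kcal/mol, are about the same. As for the gap itself, the barrier in electronic energy above the separated molecules at ωB97M-V/def2-TZVP//B3LYP-D3(BJ)/def2-SVP in the gas phase of the formyl-bearing carbon at unsubstituted carbon path and that of the formyl-bearing carbon at substituted carbon path lie 0.6 kcal/mol apart, which counts as about the same. The formyl-bearing carbon at substituted carbon path and the formyl-bearing carbon at unsubstituted carbon path lie too close to name a winner.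

Next stop is the geometry of the two saddle points, where the new bonds are still being made. The optimised structures of both transition states are s-trans: the oxygen of the non-reacting carbonyl group on C8 lies on the side of its bond to C8 away from the double bond between C3 and C8. In the path joining C6 to C3 and C2 to C8, C6-C3 at the transition state of the formyl-bearing carbon at unsubstituted carbon path, 2.32 Å, is shorter than C2-C8, 2.69 Å. In the other path, joining C6 to C8 and C2 to C3, C2-C3 at the transition state of the formyl-bearing carbon at substituted carbon path, 2.39 Å, is shorter than C6-C8, 2.57 Å.

How far have the bonds come at these points? One convention is needed here: by bond order is meant the Wiberg bond order in the IAO basis, at B3LYP-D3(BJ)/def2-SVP. The transition state is early in both paths. Setting the two side by side, the two paths are about the same in the mean share of their change in bond order that the two forming bonds have made and the synchronicity, all at the transition state.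

Past the saddle points come the products, and for those, the reaction energy in electronic energy between the separate, relaxed molecules of the two sides at ωB97M-V/def2-TZVP//B3LYP-D3(BJ)/def2-SVP in the gas phase on the formyl-bearing carbon at substituted carbon path, -75.3 kcal/mol, and that on the formyl-bearing carbon at unsubstituted carbon path, -74.8 kcal/mol, are about the same. A final look at the barriers, now at the level used for the geometries: the barrier in electronic energy above the separated molecules at B3LYP-D3(BJ)/def2-SVP in the gas phase on the formyl-bearing carbon at substituted carbon path, -3.1 kcal/mol, is lower than that on the formyl-bearing carbon at unsubstituted carbon path, -1.5 kcal/mol.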